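Look first at what is drawn. The reactant `CN(C)c1c[c:3]([O:8][CH2:7][CH:4]=[CH2:1])[cH:5][cH:10][cH:6]1` is a benzene ring that carries two groups: an allyl ether on C3, through O8, and a dimethylamino group two ring positions away from C3. C5 is the ring carbon next to C3 on the side away from the amine, and it bears a hydrogen. The allyl chain runs O8, C7, C4, C1, with the double bond drawn between C4 and C1. The product `CN(C)C1=C[C:3](=[O:8])[C@H:5]([CH2:1][CH:4]=[CH2:7])[CH:10]=[CH:6]1` keeps the six-membered carbon ring, now with a carbonyl group at C3 and the allyl group on C5.

Which bonds must change? C5-C1 forms and O8-C7 breaks. C3-O8 rises to a double bond, C7-C4 rises to a double bond, and C4-C1 drops to a single bond. Six of the labelled atoms make up the ring at the transition state, in the boat shape, and the C10-C6 bond that changes lies outside that ring.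

What would you say with only these drawings in hand? The forecaster reasoned that the amino group stands opposite C5 in the ring and should feed electron density to it, which should bring the barrier down somewhat. It reasoned that the boat arrangement should cost extra against a chair, so it expected the barrier to end up above a usual chair value. The forecaster thought the oxygen-carbon bond would stretch with help from the ring and the amine, while the new carbon-carbon bond would have to pay for disturbing the ring's bonding, so O8-C7 should change before C5-C1. The forecaster judged that the step should be endothermic, and it expected a late transition state for that reason. It pictured a single transition state and expected no intermediate and no plateau, so the path should run in one stage.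

Now walk the path. Two conventions before anything else: barriers are counted from the minimum at the reactant end of the path; unless something else is named they are given in electronic energy, in the gas phase, at B3LYP-D3(BJ)/def2-SVP. Also, the bond orders are of Wiberg's kind, in the IAO basis.

Where do the two main bonds stand at the middle of the stretch? Look at the gap between C5 and C1 and at the gap between O8 and C7: at 50% of the stretch of the path in which the bonds change the electronic energy at B3LYP-D3(BJ)/def2-SVP in the gas phase is 35.7 kcal/mol above the minimum at the reactant end of the path, with C5-C1 at 2.29 Å (bond order 0.32), O8-C7 at 2.11 Å (0.31). The top of the path is a barrier of 35.7 kcal/mol in electronic energy above the minimum at the reactant end of the path at B3LYP-D3(BJ)/def2-SVP in the gas phase. A single-point energy on the same geometry yields a barrier of 42.6 kcal/mol in electronic energy above the minimum at the reactant end of the path at ωB97M-V/def2-TZVP//B3LYP-D3(BJ)/def2-SVP in the gas phase. On the height, the blind forecast of 33.0 kcal/mol for the barrier in electronic energy above the minimum at the reactant end of the path at B3LYP-D3(BJ)/def2-SVP in the gas phase lies 2.7 kcal/mol under the calculated value.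

And where on the path is the top? The blind forecast that the transition state would be late does not hold: judged by how far the bond changes have come, the transition state is central.

Do the two bonds move as a pair? As to their sequence, the forecast that O8-C7 would change before C5-C1 along the path holds: along the path C5-C1 lags behind O8-C7.

Next, go to the product end and look at the same two distances again, and at the energy that remains: at 98% of the stretch of the path in which the bonds change the electronic energy at B3LYP-D3(BJ)/def2-SVP in the gas phase is 18.9 kcal/mol above the minimum at the reactant end of the path, with C5-C1 at 1.67 Å (bond order 0.87), O8-C7 at 2.51 Å (0.03).

Is there any stop on the way? The blind forecast that the path would run in one stage holds: the path runs in one stage.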